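Two molecules, and I start with what hangs on them. In `C[C:2](C)=[CH:3][CH:5]=[O:4]`, C2 carries two methyl groups, C3 carries one hydrogen, and C5 carries one hydrogen and is double-bonded to O4. In `CS/[CH:9]=[CH:1]/C`, C9 carries the methylthio group and C1 carries a methyl group. Now the whole step as drawn: `C[C:2](C)=[CH:3][CH:5]=[O:4].CS/[CH:9]=[CH:1]/C>>CS[C@@H:9]1[O:4][CH:5]=[CH:3][C:2](C)(C)[C@H:1]1C`.

I read the bonds off that. Two bonds form: C2-C1 and O4-C9. C2-C3 drops to a single bond. C5-O4 drops to a single bond. C1-C9 drops to a single bond. C3-C5 rises to a double bond. The product has a six-membered ring, made of C1, C2, C3, C5, O4 and C9. In that ring C9 holds the sulfur and O4, and C2 keeps both methyl groups. That is the drawing settled.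

As drawn, from left to right, this step is a hetero-Diels-Alder reaction of a heterodiene with an alkene. The donor group on the alkene sits under the heterodiene's two inner atoms, and the group on the alkene's other carbon points away from them.

Now the structures behind the numbers. The saddle point and the minima on both sides were optimised at B3LYP-D3(BJ)/def2-SVP. Every other level I use is a single point on those structures. So I have three open questions. How high is the barrier at the geometry's own level? What is the reaction energy there? How far do both numbers differ at each other level?

Unless the sentence names something else, read every energy as electronic energy at B3LYP-D3(BJ)/def2-SVP in the gas phase and every barrier as measured from the separated molecules.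

I begin at home. The calculation gives a barrier that comes to 18.4 kcal/mol above the separated molecules, in electronic energy at B3LYP-D3(BJ)/def2-SVP in the gas phase. Across the step I note a -24.5 kcal/mol reaction energy between the separate, relaxed molecules of the two sides, in electronic energy at B3LYP-D3(BJ)/def2-SVP in the gas phase. That is my reference pair.

Now B3LYP/6-31G(d). What does it give? The computed step has a barrier that comes to 31.9 kcal/mol above the separated molecules, in electronic energy at B3LYP/6-31G(d)//B3LYP-D3(BJ)/def2-SVP in the gas phase. Beside it I write a -12.3 kcal/mol reaction energy between the separate, relaxed molecules of the two sides, in electronic energy at B3LYP/6-31G(d)//B3LYP-D3(BJ)/def2-SVP in the gas phase. Now the shift against home. From B3LYP-D3(BJ)/def2-SVP to B3LYP/6-31G(d)//B3LYP-D3(BJ)/def2-SVP the barrier, counted from the separated molecules, rises by 13.5 kcal/mol; both barriers are in electronic energy in the gas phase.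

I take PBE0-D3(BJ)/def2-SVP next, on the basis set of the geometry. Here I find a barrier that comes to 16.2 kcal/mol above the separated molecules, in electronic energy at PBE0-D3(BJ)/def2-SVP//B3LYP-D3(BJ)/def2-SVP in the gas phase. Its reaction side shows a -32.8 kcal/mol reaction energy between the separate, relaxed molecules of the two sides, in electronic energy at PBE0-D3(BJ)/def2-SVP//B3LYP-D3(BJ)/def2-SVP in the gas phase. From B3LYP-D3(BJ)/def2-SVP to PBE0-D3(BJ)/def2-SVP//B3LYP-D3(BJ)/def2-SVP the barrier, counted from the separated molecules, falls by 2.2 kcal/mol; both barriers are in electronic energy in the gas phase.

Then a pair: M06-2X/6-311+G(d,p) and M06-2X/def2-TZVP, one functional with two basis sets. I keep them apart and take them in turn. The former yields a barrier that comes to 21.5 kcal/mol above the separated molecules, in electronic energy at M06-2X/6-311+G(d,p)//B3LYP-D3(BJ)/def2-SVP in the gas phase. I add a -29.6 kcal/mol reaction energy between the separate, relaxed molecules of the two sides, in electronic energy at M06-2X/6-311+G(d,p)//B3LYP-D3(BJ)/def2-SVP in the gas phase. From B3LYP-D3(BJ)/def2-SVP to M06-2X/6-311+G(d,p)//B3LYP-D3(BJ)/def2-SVP the barrier, counted from the separated molecules, rises by 3.1 kcal/mol; both barriers are in electronic energy in the gas phase.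

Its partner yields a barrier that comes to 23.2 kcal/mol above the separated molecules, in electronic energy at M06-2X/def2-TZVP//B3LYP-D3(BJ)/def2-SVP in the gas phase. I add a -27.5 kcal/mol reaction energy between the separate, relaxed molecules of the two sides, in electronic energy at M06-2X/def2-TZVP//B3LYP-D3(BJ)/def2-SVP in the gas phase. From B3LYP-D3(BJ)/def2-SVP to M06-2X/def2-TZVP//B3LYP-D3(BJ)/def2-SVP the barrier, counted from the separated molecules, rises by 4.8 kcal/mol; both barriers are in electronic energy in the gas phase.

That leaves ωB97X-D/def2-TZVP. One more pair to write down. This step has a barrier that comes to 25.4 kcal/mol above the separated molecules, in electronic energy at ωB97X-D/def2-TZVP//B3LYP-D3(BJ)/def2-SVP in the gas phase. With it comes a -24.6 kcal/mol reaction energy between the separate, relaxed molecules of the two sides, in electronic energy at ωB97X-D/def2-TZVP//B3LYP-D3(BJ)/def2-SVP in the gas phase. From B3LYP-D3(BJ)/def2-SVP to ωB97X-D/def2-TZVP//B3LYP-D3(BJ)/def2-SVP the barrier, counted from the separated molecules, rises by 7.0 kcal/mol; both barriers are in electronic energy in the gas phase.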